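Read from the structures as drawn, the one change in this pair sits directly on a reacting atom. The cyanomethyl member is drawn as `N#CC[C:5]#[N+:2][S-:8].C/[CH:1]=[N:9]/c1ccc(Cl)cc1>>C[C@@H:1]1[S:8][N:2]=[C:5](CC#N)[N:9]1c1ccc(Cl)cc1`. The methyl member is drawn as `C[C:5]#[N+:2][S-:8].C/[CH:1]=[N:9]/c1ccc(Cl)cc1>>C[C:5]1=[N:2][S:8][C@H:1](C)[N:9]1c1ccc(Cl)cc1`. In both, C5 is bonded to N2 and N2 to S8, and the group that varies stands on C5: a cyanomethyl group in the one member, a methyl group in the other. In the cyanomethyl group, a methylene carbon stands between C5 and the cyano group. The partner `C/[CH:1]=[N:9]/c1ccc(Cl)cc1` is the same in both members: C1 carries a methyl group and a hydrogen, and N9 carries the chlorophenyl ring.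

Two bonds form, C5-N9 and S8-C1. C5-N2 drops to a double bond and N9-C1 drops to a single bond. The product in each case is a five-membered ring holding one sulfur, two nitrogens and two carbons. The varied group stands on an atom that gains a bond, and S8, the atom of the second new bond, stands two bonds away from C5.

What does the exchange do to the barrier? At the transition state, how long is the new bond at C5, how long is S8-C1, and what charge sits on C5? Where does the step end?

The level is ωB97M-V/def2-TZVP//B3LYP-D3(BJ)/def2-SVP in the gas phase and the energies are given in electronic energy, unless something else is named; a barrier is counted from the separated molecules. For the barrier, from the cyanomethyl member to the methyl member the barrier in electronic energy above the separated molecules at ωB97M-V/def2-TZVP//B3LYP-D3(BJ)/def2-SVP in the gas phase goes up by 2.4 kcal/mol, from -0.7 kcal/mol to 1.7 kcal/mol. The level of the geometries gives a second pair of barriers. The barrier in electronic energy above the separated molecules at B3LYP-D3(BJ)/def2-SVP in the gas phase for the methyl member, -2.4 kcal/mol, is higher than that for the cyanomethyl member, -5.1 kcal/mol.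

Now the transition states themselves. Bond orders are Wiberg bond orders in the IAO basis and charges are IAO charges, at B3LYP-D3(BJ)/def2-SVP. In the calculation, the transition state is early in both members. The varied group stands on C5. The bond to look at next is C5-N9, the new bond at that carbon. The optimised structure of the cyanomethyl member has lengths of 2.03 Å for C5-N9 and 2.84 Å for S8-C1 at the transition state of the cyanomethyl member. Across the pair, the two members are about the same in the C5-N9 distance, the charge on S8, the charge on N9 and the charge on C1, all at the transition state. Then comes S8-C1, the new bond away from the varied group. S8-C1 at the transition state of the methyl member, 2.71 Å, is shorter than that bond at the transition state of the cyanomethyl member, 2.84 Å. How do the two new bonds stand relative to each other in the methyl member? At the transition state of the methyl member, C5-N9 and S8-C1 are about equally far along. On the carbon that carries the varied group, the charge on C5 at the transition state of the methyl member, 0.19 e, is more positive than that at the transition state of the cyanomethyl member, 0.16 e.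

The step ends at the ring `C[C@@H]1SN=C(CC#N)N1c1ccc(Cl)cc1` in the one member and `CC1=NS[C@H](C)N1c1ccc(Cl)cc1` in the other. For these ends, the calculation finds that the reaction energy in electronic energy between the separate, relaxed molecules of the two sides at ωB97M-V/def2-TZVP//B3LYP-D3(BJ)/def2-SVP in the gas phase for the cyanomethyl member, -52.8 kcal/mol, is lower than that for the methyl member, -44.3 kcal/mol.

Does the S8-C1 distance at the transition state go along with the barrier here?

In this pair the lower barrier in electronic energy above the separated molecules at ωB97M-V/def2-TZVP//B3LYP-D3(BJ)/def2-SVP in the gas phase goes with the longer S8-C1 distance at the transition state.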